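`C[C:1]([O:7][C@H:3](c1ccccc1)[CH:2]=[CH2:9])=[CH2:8]`

A: Start with the bonds. C8-C9 forms between the two methylene ends, and O7-C3 breaks at the carbon that carries the phenyl ring. The starting ether is `C[C:1]([O:7][C@H:3](c1ccccc1)[CH:2]=[CH2:9])=[CH2:8]` and what comes out is the ketone `C[C:1](=[O:7])[CH2:8][CH2:9]/[CH:2]=[CH:3]/c1ccccc1`.

B: And the bonds between those ends?

A: C1-O7 rises to a double bond, which gives the carbonyl group. C3-C2 rises to a double bond next to the phenyl ring. C8-C1 drops to a single bond, and C2-C9 drops to a single bond.

B: Six labelled atoms, then: C1, O7, C3, C2, C9 and C8. What shape do they take at the saddle point?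

A: There the reacting atoms form a ring of six atoms, and the calculation finds it as a boat.

B: Where do the structures come from, and what kind of number are we talking about?

A: One convention covers it: unless something else is named, an energy here is an electronic energy at B3LYP-D3(BJ)/def2-SVP in the gas phase, and a barrier is counted from the reactant at its lowest located minimum. The saddle point and the minima on both sides were optimised there, and every other level named below is a single point on those geometries.

B: How high is the barrier at the level of the optimisation?

A: The optimised structures give a 26.1 kcal/mol barrier in electronic energy above the reactant at its lowest located minimum at B3LYP-D3(BJ)/def2-SVP in the gas phase. The product side comes with a reaction energy of -23.1 kcal/mol in electronic energy between the separate, relaxed molecules of the two sides at B3LYP-D3(BJ)/def2-SVP in the gas phase.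

B: What does the dispersion term contribute to that barrier?

A: At B3LYP-D3(BJ)/def2-SVP, in electronic energy, the D3(BJ) dispersion term lowers the barrier, counted from the reactant at its lowest located minimum, by 1.6 kcal/mol. With the term left out, on the same geometries, the result is a 27.7 kcal/mol barrier in electronic energy above the reactant at its lowest located minimum at B3LYP/def2-SVP//B3LYP-D3(BJ)/def2-SVP in the gas phase.

B: Keep that name and change the basis set. What then?

A: Then comes a 26.3 kcal/mol barrier in electronic energy above the reactant at its lowest located minimum at B3LYP/6-31G(d)//B3LYP-D3(BJ)/def2-SVP in the gas phase. Against the level of the optimisation, in electronic energy in the gas phase, the change from B3LYP-D3(BJ)/def2-SVP to B3LYP/6-31G(d)//B3LYP-D3(BJ)/def2-SVP moves the barrier, counted from the reactant at its lowest located minimum, by 0.2 kcal/mol, which counts as about the same.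

B: Now the two levels with the triple-zeta basis. What does each give for the climb and for the reaction energy?

A: One of them yields a 28.1 kcal/mol barrier in electronic energy above the reactant at its lowest located minimum at PBE0-D3(BJ)/def2-TZVP//B3LYP-D3(BJ)/def2-SVP in the gas phase. As for the shift, in electronic energy in the gas phase, the change from B3LYP-D3(BJ)/def2-SVP to PBE0-D3(BJ)/def2-TZVP//B3LYP-D3(BJ)/def2-SVP raises the barrier, counted from the reactant at its lowest located minimum, by 2.0 kcal/mol. Its product side stands at a reaction energy of -24.0 kcal/mol in electronic energy between the separate, relaxed molecules of the two sides at PBE0-D3(BJ)/def2-TZVP//B3LYP-D3(BJ)/def2-SVP in the gas phase.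

B: And the other?

A: For the other the result is a 33.5 kcal/mol barrier in electronic energy above the reactant at its lowest located minimum at ωB97M-V/def2-TZVP//B3LYP-D3(BJ)/def2-SVP in the gas phase, beside a reaction energy of -21.7 kcal/mol in electronic energy between the separate, relaxed molecules of the two sides at ωB97M-V/def2-TZVP//B3LYP-D3(BJ)/def2-SVP in the gas phase.

B: How large is its shift against the level of the optimisation?

A: In electronic energy in the gas phase, the change from B3LYP-D3(BJ)/def2-SVP to ωB97M-V/def2-TZVP//B3LYP-D3(BJ)/def2-SVP raises the barrier, counted from the reactant at its lowest located minimum, by 7.4 kcal/mol.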